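The question is through what transition state and over what barrier this step runs: `COC(OC)[C:1]#[N+:9][CH-:8][C:7](OC)=[O:3]>>COC(OC)[c:1]1[o:3][c:7](OC)[cH:8][n:9]1`.

The one bond to be made is C1-O3, and it closes the ring. Every pair of atoms joined on the left stays joined on the right. Three existing links change how they are drawn: C1-N9 is a triple bond on the left and a ring bond on the right, C7-O3 is a double bond on the left and a ring bond on the right, and C8-C7 is a single bond on the left and a ring bond on the right. The step drawn here, read from left to right, is a ring closure of a C-acyl nitrile ylide to an oxazole.

The substituents are easy to read. C1 carries the dimethoxymethyl group, N9 carries the formal positive charge, and C8 carries one hydrogen and the formal negative charge. C7 carries a methoxy group and O3, which makes up an ester group. The product is a five-membered ring.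

This leaves three questions. How close has O3 come to C1 at the saddle point? How far has the new bond formed there, and what do its neighbours look like? Which atom of the pair changes in charge on the way?

The optimised saddle point has C1-O3 at 2.17 Å at the transition state, against C1-O3 at 1.37 Å at the product end of the path. Charges are IAO charges and bond orders are Wiberg bond orders in the IAO basis, at B3LYP-D3(BJ)/def2-SVP. The new link shows C1-O3 with a bond order of 0.27 at the transition state, and C1-O3 stands at 23% of its change in bond order. The neighbouring ring bonds stand at C8-C7 with a bond order of 1.16, C1-N9 with a bond order of 1.98 and C7-O3 with a bond order of 1.55. On the carbon end of the new bond, the calculation has a charge of 0.00 e on C1 at the reactant end of the path and a charge of 0.11 e on C1 at the transition state. On the oxygen end, it has a charge of -0.48 e on O3 at the reactant end of the path and a charge of -0.46 e on O3 at the transition state.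

Where does this point lie on the path? This is an early transition state, and the path runs in one stage.

How high is the climb? Energies are given in electronic energy at ωB97M-V/def2-TZVP//B3LYP-D3(BJ)/def2-SVP in the gas phase and a barrier is counted from the reactant at its lowest located minimum, unless something else is named. The calculation gives an 8.4 kcal/mol barrier at ωB97M-V/def2-TZVP//B3LYP-D3(BJ)/def2-SVP in the gas phase, in electronic energy, above the reactant at its lowest located minimum. What happens to the climb once a continuum model replaces the isolated molecule? At B3LYP-D3(BJ)/def2-SVP, in electronic energy, the SMD (solvation model based on density) continuum model of acetonitrile in place of the gas phase raises the barrier, counted from the reactant at its lowest located minimum, by 1.3 kcal/mol.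

Where does the step end? It closes with a -26.8 kcal/mol reaction energy at ωB97M-V/def2-TZVP//B3LYP-D3(BJ)/def2-SVP in the gas phase, in electronic energy, between the reactant and the product, each at its lowest located minimum.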